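`[CH:3]#[N+:7][NH-:6].C[C:1](C)=[CH:4]C#N>>C[C:1]1(C)[CH:3]=[N:7][NH:6][C@@H:4]1C#N`

`[CH:3]#[N+:7][NH-:6].C[C:1](C)=[CH:4]C=O>>C[C:1]1(C)[CH:3]=[N:7][NH:6][C@H:4]1C=O`

The two reactions drawn here belong to one class: read from left to right, each is a 1,3-dipolar cycloaddition of a nitrile imine to an alkene.

In the cyano member and the formyl member alike, the nitrile imine is one and the same molecule: C3, bearing a hydrogen, is triply bonded to N7, which carries a positive formal charge and is joined to N6, which bears a hydrogen and a negative formal charge. Each alkene has the double bond C1-C4, with two methyl groups on C1 and a hydrogen on C4. No bond is drawn as breaking; two bonds form, C3-C1 and N6-C4. C1-C4 drops to a single bond and C3-N7 to a double bond. The members differ in one group, which stands on C4, directly on an atom of the new bond N6-C4: a cyano group in the cyano member, a formyl group in the formyl member. Each product is a ring of five atoms, C1, C3, N7, N6 and C4, with the double bond C3-N7, two methyl groups on C1, and the varied group on C4, outside the ring.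

Both levels use one set of geometries, optimised at B3LYP-D3(BJ)/def2-SVP; both members' barriers are counted from the separated molecules; a gap is called only where it is larger than 1.0 kcal/mol; the numbers compared are electronic energies in the gas phase.

The cyano member comes to a barrier of 5.1 kcal/mol at B3LYP-D3(BJ)/def2-SVP, the formyl member to one of 2.7 kcal/mol: the formyl member has the lower barrier, by 2.4 kcal/mol.

At B3LYP-D3(BJ)/def2-TZVP the barrier is 7.8 kcal/mol for the cyano member and 5.1 kcal/mol for the formyl member; the formyl member's is the lower by 2.7 kcal/mol.

With the change of level the cyano member's barrier moves by +2.7 kcal/mol and the formyl member's by +2.4 kcal/mol; the gap between the two, counted as the formyl member's barrier less the cyano member's, changes from -2.4 kcal/mol to -2.7 kcal/mol, by 0.3 kcal/mol.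

For the 52 pairs counted in this class, which 65 reactions make up, a single barrier moves by a median of 2.4 kcal/mol, the gap of a pair by a median of 0.2 kcal/mol, signs left aside; eight of ten gaps stay within 0.4 kcal/mol; the order that is called at B3LYP-D3(BJ)/def2-SVP, in 33 pairs, stands at B3LYP-D3(BJ)/def2-TZVP in 31, is turned round in none and is too close to call in 2; the count takes in this pair too.

For a further pair of this class, the estimate of the gap at B3LYP-D3(BJ)/def2-TZVP is the gap at B3LYP-D3(BJ)/def2-SVP, to within 0.4 kcal/mol in eight cases of ten; against a gap's 0.2 kcal/mol, a barrier's own median move is 2.4 kcal/mol: twice as much or more; the 0.4 kcal/mol comes from the spread of the gaps' moves and says nothing of the error of either level.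

With 0.3 kcal/mol, the move of this pair's gap lies within the allowance of 0.4 kcal/mol; and the order stands: the lower barrier is the formyl member's at B3LYP-D3(BJ)/def2-SVP and at B3LYP-D3(BJ)/def2-TZVP.

How often such an estimate holds was counted on some computed cases of the class; for further cases it may hold less often.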